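The two reactions are the 4-pyridyl member, `C[C@@:7]1(c2ccncc2)[CH2:4][CH:3]=[N:9]1>>C/[C:7](c1ccncc1)=[N:9]\[CH:3]=[CH2:4]`, and the ethoxy member, `CCO[C@@:7]1(C)[CH2:4][CH:3]=[N:9]1>>CCO/[C:7](C)=[N:9]/[CH:3]=[CH2:4]`. Taken from left to right as drawn, each of the two reactions is a four-electron ring opening of a 1-azetine.

The one change between the two structures is the group on C7: a 4-pyridyl group in the 4-pyridyl member, an ethoxy group in the ethoxy member. On the left-hand side of each reaction stands a four-membered ring of C7, C4, C3 and N9, with a double bond between C3 and N9. In this ring C7 is the saturated carbon bearing a methyl group and the changed group, and C4 is a methylene carbon. On the right-hand side stands an open chain in which C4, C3, N9 and C7 are linked in that sequence, with C4 as the methylene end. For both members, C4-C7 breaks. C4-C3 rises to a double bond, N9-C7 rises to a double bond, and C3-N9 drops to a single bond. The changed group stands directly on C7, an atom whose bonds change, on both sides of each reaction. It is joined to C7 through the pyridine carbon opposite the ring nitrogen in the 4-pyridyl member and through oxygen in the ethoxy member.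

The four numbers rest on the structures optimised at B3LYP-D3(BJ)/def2-SVP, on which the harmonic frequencies are computed at the same level; only the kind of energy changes; level and medium stay B3LYP-D3(BJ)/def2-SVP and the gas phase; one definition serves both members: right-hand side less left-hand side, taken between the reactant and the product, each at its lowest located minimum; lower means more negative or less positive, and a lower member is named only where the two differ by more than 1.0 kcal/mol; in the free energies the temperature is 298.15 K and each molecule is an ideal gas at 1 atm. Taken in electronic energy, the reaction energy is -11.7 kcal/mol in the 4-pyridyl member's case and -20.9 kcal/mol in the ethoxy member's: the ethoxy member is lower in reaction energy by 9.2 kcal/mol. For the reaction energy in free energy the calculation returns -13.5 kcal/mol for the 4-pyridyl member and -22.7 kcal/mol for the ethoxy member; the ethoxy member's reaction energy is the lower of the two, by 9.2 kcal/mol. Subtracting the 4-pyridyl member's reaction energy from the ethoxy member's gives the energy of a formal exchange: the ethoxy member's reaction forwards, the 4-pyridyl member's backwards. The shifts from electronic energy to free energy are -1.8 kcal/mol (the 4-pyridyl member) and -1.8 kcal/mol (the ethoxy member); the difference is -9.2 kcal/mol both times: unchanged to the tenth. From 264 reactions of this class 313 pairs were formed and counted: one reaction energy shifts by 1.5 kcal/mol and a pair's difference by 0.4 kcal/mol (median sizes); in eight pairs out of ten the difference changes by 1.0 kcal/mol at most; a lower member can be named in electronic energy in 232 pairs: in free energy the same member is lower in 198, the other in none, and the call is too close in 34; this pair is one of the pairs counted for the class. Given a further pair from this class, carry the difference in electronic energy over unchanged; eight times out of ten the difference in free energy lies within 1.0 kcal/mol of that; of the 232 ranked pairs the ranking survives in 198; one reaction energy alone shifts by 1.5 kcal/mol in the median, at least double the 0.4 kcal/mol of a difference; the counts compare one setting with the other and give no verdict on the harmonic treatment. The rule holds exactly here: the difference is the same to the tenth at both settings; the ranking is the same both times: the ethoxy member lies lower in electronic energy and in free energy.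

How often such an estimate holds was counted on some computed cases of the class; for further cases it may hold less often.

With the geometries unchanged, a better level, ωB97M-V/def2-TZVP, gives electronic reaction energies of -4.7 kcal/mol for the 4-pyridyl member and -15.2 kcal/mol for the ethoxy member.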